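The methoxymethyl member is drawn as `COC[C:4](=[CH2:8])[CH2:6][O:1][C:3](SC)=[S:7]>>COC[C:4]([CH2:8][S:7][C:3](SC)=[O:1])=[CH2:6]` and the 4-nitrophenyl member as `CS[C:3]([O:1][CH2:6][C:4](c1ccc([N+](=O)[O-])cc1)=[CH2:8])=[S:7]>>CS[C:3](=[O:1])[S:7][CH2:8][C:4](c1ccc([N+](=O)[O-])cc1)=[CH2:6]`. Each of the two reactions drawn here, read from left to right, is a [3,3] rearrangement of an O-allylic thiono compound to the S-allylic thiolo compound, drawn as one step.

The single change between the two structures is the group on C4: the methoxymethyl member bears a methoxymethyl group there, joined through its methylene carbon, and the 4-nitrophenyl member bears a benzene ring, joined directly, with a nitro group on the ring carbon opposite that bond. The rest of each reactant is identical. C3 carries a methylsulfanyl group, a double bond to S7 and a single bond to O1. From O1 a methylene carbon, C6, leads to C4, and C4 holds a terminal methylene carbon, C8, by a double bond. The reacting atoms form a ring of six atoms: O1, C3, S7, C8, C4 and C6. In both reactions the new bond S7-C8 forms and O1-C6 breaks. C3-O1 rises to a double bond and S7-C3 drops to a single bond; C6-C4 rises to a double bond and C4-C8 drops to a single bond. The varied group stands on C4, an atom that itself neither forms nor breaks a bond; C4 is bonded directly to C6 and to C8, the two carbons that do. Each product has a carbonyl group made of C3 and O1, with the methylsulfanyl group still on C3 and S7 linking C3 to C8. In each product C6 is the terminal methylene carbon on C4, and the group on C4 stands as it did in the reactant.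

A gap is called only where it is larger than 1.0 kcal/mol; the zero of both barriers is the reactant at its lowest located minimum; each structure is the one optimised in the gas phase, and the solvent model is laid on it by a single point; electronic energy and the level B3LYP-D3(BJ)/def2-SVP hold for every barrier here. In the gas phase the barrier is 26.2 kcal/mol for the methoxymethyl member and 24.5 kcal/mol for the 4-nitrophenyl member; between the two lies a gap of 1.7 kcal/mol, the 4-nitrophenyl member being the lower. In a conductor-like polarizable continuum model of acetonitrile the calculation gives 24.0 kcal/mol for the methoxymethyl member and 23.4 kcal/mol for the 4-nitrophenyl member; the gap, 0.6 kcal/mol, is too close to call. The change from the gas phase to the conductor-like model of acetonitrile moves the methoxymethyl member's barrier by -2.2 kcal/mol and the 4-nitrophenyl member's by -1.1 kcal/mol: the gap (the 4-nitrophenyl member's barrier less the methoxymethyl member's) goes from -1.7 kcal/mol to -0.6 kcal/mol and so moves by 1.1 kcal/mol. Over 143 counted pairs, made of 121 reactions of this class, the sizes of the moves have these medians: 1.6 kcal/mol for a barrier, 0.5 kcal/mol for a gap; for eight of ten gaps the move is 1.3 kcal/mol or less; counted over the 79 pairs whose gap is called in the gas phase: the same order in the conductor-like model of acetonitrile in 53, the other order in none, too close to call in 26; this pair is among those counted. Where a further pair of the class comes in, the estimate of the gap in the conductor-like model of acetonitrile is the gap in the gas phase, to within 1.3 kcal/mol in eight cases of ten; the barriers themselves move at least twice as far: 1.6 kcal/mol in the median against 0.5 kcal/mol; how true the continuum model is lies outside these numbers. For this pair the gap's move is 1.1 kcal/mol: within the 1.3 kcal/mol of eight in ten; the 4-nitrophenyl member has the lower barrier in the gas phase; in the conductor-like model of acetonitrile the two are too close to call.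

How often such an estimate holds was counted on some computed cases of the class; for further cases it may hold less often.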